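`C1CCC([NH2+:5][BH3-:4])C1.C[N:3]=[CH2:7]`

On the left of the step, the nitrogen N5 carries a cyclopentyl ring, the boron B4, the hydrogen H5 and one further hydrogen, while B4 carries H4 and two further hydrogens. N5 bears a formal positive charge and B4 a formal negative charge. In the partner, N3 carries a methyl group and is joined by a double bond to C7, a methylene end. The reaction as drawn is `C1CCC([NH2+:5][BH3-:4])C1.C[N:3]=[CH2:7]>>C1CCC([NH:5][BH2:4])C1.C[NH:3][CH3:7]`. As drawn, from left to right, this step is a transfer of two hydrogens from an amine borane to an imine. H5-N5 and B4-H4 break, H5-N3 and H4-C7 form, and C7-N3 drops to a single bond. C7 ends as a second methyl group on N3, and both formal charges are gone on the right.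

The saddle point of this step and the minima on both sides were optimised at B3LYP-D3(BJ)/def2-SVP; every other level named here is a single point on those geometries. How high is the barrier, and how far does its number differ from level to level? What follows is electronic energy at B3LYP-D3(BJ)/def2-SVP in the gas phase, with each barrier counted from the separated molecules, wherever nothing else is named. For the saddle point as optimised, the calculation finds a barrier that comes to 5.2 kcal/mol above the separated molecules, in electronic energy at B3LYP-D3(BJ)/def2-SVP in the gas phase. The first single point yields a barrier that comes to 11.0 kcal/mol above the separated molecules, in electronic energy at B3LYP/def2-SVP//B3LYP-D3(BJ)/def2-SVP in the gas phase. The second yields a barrier that comes to 10.4 kcal/mol above the separated molecules, in electronic energy at M06-2X/6-31G(d)//B3LYP-D3(BJ)/def2-SVP in the gas phase. The third comes out with a barrier that comes to 11.8 kcal/mol above the separated molecules, in electronic energy at ωB97X-D/def2-TZVP//B3LYP-D3(BJ)/def2-SVP in the gas phase. The fourth comes out with a barrier that comes to 13.4 kcal/mol above the separated molecules, in electronic energy at ωB97M-V/def2-TZVP//B3LYP-D3(BJ)/def2-SVP in the gas phase.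

What energy separates the two sides of the step? The optimised minima have a reaction energy that comes to -29.7 kcal/mol between the separate, relaxed molecules of the two sides, in electronic energy at B3LYP-D3(BJ)/def2-SVP in the gas phase. The first single point yields a reaction energy that comes to -30.9 kcal/mol between the separate, relaxed molecules of the two sides, in electronic energy at B3LYP/def2-SVP//B3LYP-D3(BJ)/def2-SVP in the gas phase. The second yields a reaction energy that comes to -29.1 kcal/mol between the separate, relaxed molecules of the two sides, in electronic energy at M06-2X/6-31G(d)//B3LYP-D3(BJ)/def2-SVP in the gas phase. The third comes out with a reaction energy that comes to -29.7 kcal/mol between the separate, relaxed molecules of the two sides, in electronic energy at ωB97X-D/def2-TZVP//B3LYP-D3(BJ)/def2-SVP in the gas phase. The fourth comes out with a reaction energy that comes to -28.8 kcal/mol between the separate, relaxed molecules of the two sides, in electronic energy at ωB97M-V/def2-TZVP//B3LYP-D3(BJ)/def2-SVP in the gas phase.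

How large is the gap between each single-point barrier and the barrier at the level of the optimisation? For the first single point, set against B3LYP-D3(BJ)/def2-SVP, B3LYP/def2-SVP//B3LYP-D3(BJ)/def2-SVP raises the barrier, counted from the separated molecules, by 5.8 kcal/mol; both barriers are in electronic energy in the gas phase. For the second, set against B3LYP-D3(BJ)/def2-SVP, M06-2X/6-31G(d)//B3LYP-D3(BJ)/def2-SVP raises the barrier, counted from the separated molecules, by 5.2 kcal/mol; both barriers are in electronic energy in the gas phase. For the third, set against B3LYP-D3(BJ)/def2-SVP, ωB97X-D/def2-TZVP//B3LYP-D3(BJ)/def2-SVP raises the barrier, counted from the separated molecules, by 6.6 kcal/mol; both barriers are in electronic energy in the gas phase. For the fourth, set against B3LYP-D3(BJ)/def2-SVP, ωB97M-V/def2-TZVP//B3LYP-D3(BJ)/def2-SVP raises the barrier, counted from the separated molecules, by 8.2 kcal/mol; both barriers are in electronic energy in the gas phase.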